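`C1CCC([C:2]2=[CH:1][CH2:9]C[CH2:7]2)C1`

Look at the five-membered ring first: C2 carries a cyclopentyl group and a double bond to C1, C7 is bonded to C2 and bears H7, and C9 is bonded to C1 and bears H9. One methylene group links C7 to C9. Here is the step as drawn: `C1CCC([C:2]2=[CH:1][CH2:9]C[CH2:7]2)C1>>C1CCC([C:2]2=[CH:7]C[CH:9]=[CH:1]2)C1.[H][H]`.

As drawn, from left to right, this step is a loss of dihydrogen from a five-membered ring (a 1,4-elimination across the ring).

What has to change? C7-H7 and C9-H9 break, H7-H9 forms, C7-C2 and C1-C9 gain double-bond character, and C2-C1 drops to a single bond.

The forecaster reasoned that the two hydrogens start far apart and that the bonds holding them are strong. It expected little of the new H7-H9 bond and the new double bonds at the transition state. The forecaster judged that the saturated cyclopentyl group would change little. The forecaster reasoned that trading two carbon-hydrogen bonds for H7-H9 and one extra carbon-carbon double bond would be net endothermic. It expected conjugation in the ring diene and the alkyl substituent to recover a little of that cost.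

So how high is the saddle point? Unless something else is named, an energy here is an electronic energy at ωB97M-V/def2-TZVP on geometries from B3LYP-D3(BJ)/def2-SVP in the gas phase, and a barrier is counted from the reactant at its lowest located minimum. For this step, the calculation gives a barrier of 65.0 kcal/mol in electronic energy above the reactant at its lowest located minimum at ωB97M-V/def2-TZVP//B3LYP-D3(BJ)/def2-SVP in the gas phase. The blind forecast of 61.0 kcal/mol for the barrier in electronic energy above the reactant at its lowest located minimum at ωB97M-V/def2-TZVP//B3LYP-D3(BJ)/def2-SVP in the gas phase lies 4.0 kcal/mol under the calculated value.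

And the products? The calculation arrives at a reaction energy in electronic energy between the separate, relaxed molecules of the two sides at ωB97M-V/def2-TZVP//B3LYP-D3(BJ)/def2-SVP in the gas phase that comes to 32.5 kcal/mol. The blind forecast of 29.0 kcal/mol for the reaction energy in electronic energy between the separate, relaxed molecules of the two sides at ωB97M-V/def2-TZVP//B3LYP-D3(BJ)/def2-SVP in the gas phase lies 3.5 kcal/mol under the calculated value.

Now take the barrier through the kinds of energy. Bring in zero-point energy and you have a barrier of 59.9 kcal/mol in electronic energy with zero-point energy above the reactant at its lowest located minimum at ωB97M-V/def2-TZVP//B3LYP-D3(BJ)/def2-SVP in the gas phase. Next comes a barrier of 59.6 kcal/mol in enthalpy above the reactant at its lowest located minimum at ωB97M-V/def2-TZVP//B3LYP-D3(BJ)/def2-SVP in the gas phase. Harmonic free energy then gives you a barrier of 59.8 kcal/mol in free energy (harmonic, 1 atm) above the reactant at its lowest located minimum at ωB97M-V/def2-TZVP//B3LYP-D3(BJ)/def2-SVP in the gas phase.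

What does the treatment of low modes after Grimme do? It places each vibration's entropy between that of a harmonic oscillator and that of a free rotor, the softer the vibration the closer to the rotor, while the remaining terms stay harmonic. With that treatment you find a barrier of 60.1 kcal/mol in free energy (low modes after Grimme, 1 atm) above the reactant at its lowest located minimum at ωB97M-V/def2-TZVP//B3LYP-D3(BJ)/def2-SVP in the gas phase.

Now the molar standard state. The harmonic treatment gives a barrier of 59.8 kcal/mol in free energy (harmonic, 1 M) above the reactant at its lowest located minimum at ωB97M-V/def2-TZVP//B3LYP-D3(BJ)/def2-SVP in the gas phase. Low modes after Grimme give a barrier of 60.1 kcal/mol in free energy (low modes after Grimme, 1 M) above the reactant at its lowest located minimum at ωB97M-V/def2-TZVP//B3LYP-D3(BJ)/def2-SVP in the gas phase.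

Where does the count start? Take the minimum at the reactant end of the path as your zero, and you have a barrier of 65.0 kcal/mol in electronic energy above the minimum at the reactant end of the path at ωB97M-V/def2-TZVP//B3LYP-D3(BJ)/def2-SVP in the gas phase.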